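`C1CC1[C:7]#[N+:3][O-:1].N#C/[CH:9]=[CH:6]/Cl>>N#C[C@H:9]1[O:1][N:3]=[C:7](C2CC2)[C@@H:6]1Cl`

`C1CC1[C:7]#[N+:3][O-:1].CO/[CH:6]=[CH:9]/C#N>>CO[C@@H:6]1[C:7](C2CC2)=[N:3][O:1][C@H:9]1C#N`

Each of the two reactions drawn here, read from left to right, is a 1,3-dipolar cycloaddition of a nitrile oxide to an alkene.

Common to the chloro member and the methoxy member is the nitrile oxide, cyclopropyl nitrile oxide: a cyclopropyl ring is attached to C7, C7 is triply bonded to N3, and N3, with its formal positive charge, is bonded to O1, with its formal negative charge. Common as well is the core of the alkene: C6 and C9 are joined by a double bond, and C9 carries a cyano group and one hydrogen. In each reaction two bonds form, C7-C6 and O1-C9, and no bond breaks as drawn. C7-N3 is drawn triple on the left and double on the right, and C6-C9 drops to a single bond. The one group that is changed is the substituent on C6: a chlorine atom in the chloro member, a methoxy group bonded through its oxygen in the methoxy member. C6 is one of the atoms that gains a bond, and the changed group sits directly on it. Each product is an isoxazoline, a five-membered ring of O1, N3, C7, C6 and C9, with C6 and C9 drawn as defined stereocentres.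

Both members' barriers are counted from the separated molecules; the numbers compared are electronic energies at B3LYP-D3(BJ)/def2-SVP; each structure is the one optimised in the gas phase, and the solvent model is laid on it by a single point; which barrier is the lower is said only for gaps over 1.0 kcal/mol. In the gas phase, the chloro member has a barrier of 8.2 kcal/mol and the methoxy member one of 13.3 kcal/mol; the gap is 5.1 kcal/mol, and the lower barrier is the chloro member's. In a conductor-like polarizable continuum model of acetonitrile one finds a barrier of 9.8 kcal/mol for the chloro member and of 16.1 kcal/mol for the methoxy member; the chloro member's is the lower by 6.3 kcal/mol. The barriers move by +1.6 kcal/mol for the chloro member and by +2.8 kcal/mol for the methoxy member between the gas phase and the conductor-like model of acetonitrile; the methoxy member's barrier less the chloro member's makes a gap of +5.1 kcal/mol before the change and of +6.3 kcal/mol after, a move of 1.2 kcal/mol. For the 781 pairs counted in this class, which 884 reactions make up, barriers move by 1.6 kcal/mol in the median, gaps by 0.3 kcal/mol, each taken without its sign; in eight of ten pairs the gap moves by 0.7 kcal/mol at most; among the 445 pairs with a called gap in the gas phase the order is the same in the conductor-like model of acetonitrile for 388, the other way round for 1 and too close to call for 56; this pair is one of those counted. If a further pair of this class is in question, what the gap is in the gas phase serves as the estimate in the conductor-like model of acetonitrile, and 0.7 kcal/mol is what eight of ten keep within; the barriers themselves move at least twice as far: 1.6 kcal/mol in the median against 0.3 kcal/mol; the 0.7 kcal/mol comes from the spread of the gaps' moves and holds nothing of the error of the continuum model. Here the gap moves by 1.2 kcal/mol and so lies beyond the 0.7 kcal/mol that eight of ten keep; the chloro member has the lower barrier in the gas phase and in the conductor-like model of acetonitrile alike: the order holds.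

How often such an estimate holds was counted on some computed cases of the class; for further cases it may hold less often.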